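`NC(N)(C[CH2:1]O)[C:3](O)=[O:5]`

A hydroxyl group sits on C1, and a carboxylic acid group supplies C3 and O5, in the step you have in front of you: `NC(N)(C[CH2:1]O)[C:3](O)=[O:5]>>NC1(N)C[CH:1](O)[C:3]1(O)[OH:5]`. What is called its class here: steps of two public data sets, computed anew, whose bonds form, break and change in order between the same elements and in the same pattern as this one's.

What exactly is the reactant? You are looking at `NC(N)(C[CH2:1]O)[C:3](=[O:5])O`, an open-chain carboxylic acid with no ring and no formal charge as drawn. The carbon bonded to C3 carries two amino groups and a two-carbon chain that ends at C1. Now take the reacting atoms one at a time. C1 bears its hydroxyl group, H1 and one further hydrogen, and its remaining neighbour is a methylene carbon. C3 bears a hydroxyl group, the double bond to O5 and the carbon with the two amino groups. How are C1 and C3 connected as drawn? Two carbons lie between them, the methylene carbon and the carbon with the amino groups.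

Which bonds have to change? Compare the labels on the two sides and you can read it off. C1-H1 breaks and O5-H1 forms, so H1 passes from carbon to oxygen. In the same step C1-C3 forms, and C3-O5 drops to a single bond. What shape do the reacting atoms take at the saddle point? C1, H1, O5 and C3 form a ring of four atoms there.

And what is new in the product, `NC1(N)C[CH:1](O)[C:3]1(O)[OH:5]`? You now have a ring of four carbons, closed by C1-C3. C3 bears two hydroxyl groups, one of them made of O5 and H1, and C1 bears its hydroxyl group and one hydrogen.

Electronic energies in the gas phase, barriers from the minimum at the reactant end of the path; both levels on geometries from B3LYP-D3(BJ)/def2-SVP. At M06-2X/def2-TZVP this step's barrier is 89.7 kcal/mol, at ωB97M-V/def2-TZVP 88.9 kcal/mol: a move by -0.8 kcal/mol. For that change the class's median is -0.4 kcal/mol over 95 steps computed alike; eight of ten lie between -1.8 kcal/mol and +0.6 kcal/mol; this step lies inside that span. A small median move, -0.4 kcal/mol: what counts on a next step of this class computed alike is the allowance, 1.4 kcal/mol around the barrier at M06-2X/def2-TZVP with the median added: it held in eight of ten or more of these steps. For this step the sum is 89.3 kcal/mol and the barrier at ωB97M-V/def2-TZVP 88.9 kcal/mol: 0.4 kcal/mol apart, within the allowance; taken as it is, the barrier at M06-2X/def2-TZVP misses that at ωB97M-V/def2-TZVP by 0.8 kcal/mol; this step is itself among the 95 steps counted.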